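Of the six reacting atoms in `N#Cc1ccc([C:8](/[CH:2]=[CH:7]\[CH:3]=[CH2:1])=[CH2:4])cc1>>N#Cc1ccc([C:8]2=[CH:2][CH:7]=[CH:3][CH2:1][CH2:4]2)cc1`, only C8 carries a group other than hydrogen: a benzene ring with a cyano group para to the point of attachment. As drawn, from left to right, this step is a 6 pi electrocyclic ring closure.

The reactant `[CH2:1]=[CH:3]/[CH:7]=[CH:2]\[C:8](=[CH2:4])c1ccc(C#N)cc1` is an open chain of six carbons with three double bonds, C1-C3, C2-C7 and C4-C8, linked by the single bonds C3-C7 and C2-C8. Read along the chain, the atoms run C1, C3, C7, C2, C8, C4. C1 and C4 are the two methylene ends, so each bears two hydrogens and nothing else. C3, C7 and C2 bear one hydrogen each. C8 bears none: its neighbours are C2, C4 and the benzene ring. The double bond C2-C7 is drawn cis, with C3 and C8 on the same side of it. The benzene ring and the cyano group take no part in the bond changes as drawn: they are the same on both sides of the arrow.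

C1-C4 forms between the two methylene ends, and it is the one new bond. C1-C3 drops to a single bond. C2-C7 drops to a single bond. C4-C8 drops to a single bond. C3-C7 rises to a double bond. C2-C8 rises to a double bond. No hydrogen changes its carbon, and no atom leaves. The product `N#Cc1ccc([C:8]2=[CH:2][CH:7]=[CH:3][CH2:1][CH2:4]2)cc1` has a new six-membered carbon ring, in which C8 keeps the benzene ring as its substituent and C1 and C4 are neighbouring methylene groups.

Geometries from B3LYP-D3(BJ)/def2-SVP; on them electronic energies in the gas phase, barriers from the reactant at its lowest located minimum. At B3LYP/def2-SVP this step's barrier is 24.2 kcal/mol, at B3LYP-D3(BJ)/def2-SVP 23.8 kcal/mol: a move by -0.4 kcal/mol. Of its class 171 steps are computed alike: for them that move has a median of -1.5 kcal/mol, and eight of ten lie between -3.3 kcal/mol and -1.0 kcal/mol: this step lies over the upper end of that span. What to allow for on a next step of this class computed alike: 1.8 kcal/mol around the barrier at B3LYP/def2-SVP with the class's median added, as in eight of ten or more of these steps. Tried on this step: 22.7 kcal/mol expected, 23.8 kcal/mol found at B3LYP-D3(BJ)/def2-SVP: off by 1.1 kcal/mol, inside the allowance.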